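`n1c(C(C)(C)C)[n:8][c:5]([c:1](c1)S[c:2]1nccn1C)-[c:6]1[cH:7]c(cc[c:4]1[OH:3])Cl`

The rings come first: a pyrimidine in the middle holds a phenol directly through C5-C6, and it holds an imidazole through a sulfur bridge. The pyrimidine also carries a tert-butyl group, the phenol a chlorine, and the imidazole a methyl group on nitrogen. Here is the drawing: `n1c(C(C)(C)C)[n:8][c:5]([c:1](c1)S[c:2]1nccn1C)-[c:6]1[cH:7]c(cc[c:4]1[OH:3])Cl`. Both energies and geometries were computed with a neural network potential, OrbMol v2. You asked how the phenol swings past the pyrimidine, and the moving part is the link C5-C6. No bond forms or breaks: this is the passage of two linked aromatic rings through one plane. Of the four atoms beside the axis, N8 is bare, C1 bears a sulfur substituent, C7 bears a hydrogen and C4 bears a hydroxy group. Keep those four atoms in mind, as the forecast and the calculation both turn on them.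

The forecaster worked from the drawing alone. The forecaster saw the hydroxyl on C4 sitting beside N8, where H3 could donate to the nitrogen lone pair and close a ring, and judged that hydrogen bond strong, with conjugation between the rings helping to pull them toward coplanarity. Against this, H7 pressed on the sulfur at C1, yet that was the only real ortho clash, and the forecaster reasoned that the long sulfur bonds could splay outward while the imidazole swung roughly perpendicular to the pyrimidine. A moderately twisted start therefore seemed likely, flatter than an ordinary ortho-substituted biaryl. The flat form was taken as the top of a small hump between two mirror-like twisted minima. Passing through it would cost the compression of H7 against the sulfur, partly repaid by a tighter hydrogen bond and better conjugation. With the hydroxyl never having to pass the sulfur, the forecaster settled on a low barrier.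

Now the calculation. The potential aims to copy ωB97M-V/def2-TZVPD. Follow the phenol as it swings from one minimum to the other. At the start the twist about C5-C6 is about 40°, at the transition state 8°, at the end about 40°. The forecast of 32° for the twist at the start was about 8° too narrow. At the saddle point C1 faces C7 and N8 faces C4. A second flat form, C1 beside C4, was left out. The dihedral angle C1-C5-C6-C4 measures -173° at the saddle. Now look at each edge of the passing rings. On the edge where C1 faces C7, the closest contact at the saddle point is C2···H7 at 2.37 Å. Where N8 passes C4, N8···H3 closes to 1.63 Å at the saddle point. The group joined through C4-O3 turns as well. At the transition state C5-C6 stands at 1.49 Å; it is 1.48 Å at the start and 1.48 Å at the end, and the angle C5-C6-C4 is 121° at all three points.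

What does the passage cost? The measure is gas-phase electronic energy, from the first minimum. The turn runs through a saddle point 4.0 kcal/mol above the start. The path began from one starting conformer. The second minimum sits 1.5 kcal/mol above the first, which leaves a return barrier of 2.5 kcal/mol. The guess for the barrier, 2.0 kcal/mol, ended up 2.0 kcal/mol too low.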